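`C=[C:7]1[O:9][C:3](=O)[C@:6]1(C)C(=O)N(C)C`

Two bonds have to break here, C6-C7 and C3-O9, and you can find both in the drawing: `C=[C:7]1[O:9][C:3](=O)[C@:6]1(C)C(=O)N(C)C>>C=[C:7]=[O:9].CN(C)C(=O)[C:6](C)=[C:3]=O`. As drawn, from left to right, this step is a [2+2] cycloreversion of a 4-alkylidene beta-lactone to two ketenes.

What do you start from? `C=[C:7]1[O:9][C:3](=O)[C@:6]1(C)C(=O)N(C)C` is one molecule, and it holds a four-membered ring. Walk round it by the labels: C7 is bonded to O9, O9 to C3, C3 to C6, and C6 back to C7. C3 carries the carbonyl oxygen of the lactone, and C7 carries a methylene end through a double bond outside the ring. What sits on C6? A methyl group and the dimethylamide group, and C6 is the stereocentre of the molecule.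

What do you end with? Two molecules. `C=[C:7]=[O:9]` is the ketene that holds the methylene end, C7 and O9, and `C[C:6](=[C:3]=O)C(=O)N(C)C` is the ketene that holds C3, C6 and the groups of C6.

Which bonds are new? No two atoms are joined on the product side that were apart in the reactant, and you will find no new connection between labelled atoms. O9-C7 rises to a double bond, and C6-C3 rises to a double bond. On the product side O9 has C7 as its only partner, and C6 is no stereocentre.

Everything here is at B3LYP-D3(BJ)/def2-SVP in the gas phase, the geometries and harmonic frequencies too; both reaction energies are taken between the separate, relaxed molecules of the two sides, the reactant side's energy being taken off the product side's; in this class one molecule becomes two; each species counts as an ideal gas at 1 atm, 298.15 K. The correction of this step is -17.6 kcal/mol: its reaction energy is 24.8 kcal/mol in electronic energy and 7.2 kcal/mol in free energy. One molecule ends as two, so vibration has turned into free motion: the entropy term alone comes to -14.2 kcal/mol; beside the entropy term stands -3.4 kcal/mol of zero-point energy and thermal enthalpy. Over 8,144 computed steps of every class in which one molecule becomes two (up to 24 non-hydrogen atoms), the median correction is -15.1 kcal/mol, four in five from -17.1 kcal/mol to -13.3 kcal/mol; without a class to go by, the estimate is the electronic reaction energy less 15.1 kcal/mol, give or take 2.0 kcal/mol. The margin is too narrow for some kinds of splitting, though, which take off about 18 kcal/mol. Among 54 counted steps of this class the median correction is -17.2 kcal/mol; -17.7 kcal/mol to -16.9 kcal/mol holds four in five; this step lies inside that range. The class's rule gives a further step's reaction energy in free energy as its electronic reaction energy less 17.2 kcal/mol, give or take 0.5 kcal/mol, as far as that range reaches from the median; the margins told here describe the correction's spread, not the reaction energy's accuracy. Worked on this step, the rule by the count of molecules gives 9.7 kcal/mol; computed: 7.2 kcal/mol; 2.5 kcal/mol apart, outside the count's margin of 2.0 kcal/mol. By the class's median, 24.8 kcal/mol less 17.2 kcal/mol, the estimate for this step is 7.6 kcal/mol: a gap of 0.4 kcal/mol to the computed 7.2 kcal/mol, inside the class's margin of 0.5 kcal/mol; here the class's rule comes nearer.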